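Student: Which bonds change when these two molecules react, and how high is the barrier?

Tutor: Begin with the groups on the reacting atoms as drawn. The small partner is `[CH:2]#[N+:1][NH-:9]`. C2 carries one hydrogen and is triple-bonded to N1. N1 bears the positive formal charge, and N9, next to it, carries one hydrogen and the negative formal charge. The other partner is `CCC[C:8]1=[CH:7]CCCC1`. This molecule has a six-membered carbon ring with one double bond. That double bond joins C8 and C7. C8 bears the propyl group, and C7 bears one hydrogen.

Now put both sides of the arrow next to each other: `[CH:2]#[N+:1][NH-:9].CCC[C:8]1=[CH:7]CCCC1>>CCC[C@:8]12CCCC[C@H:7]1[NH:9][N:1]=[CH:2]2`.

The step drawn here, read from left to right, is a 1,3-dipolar cycloaddition of a nitrile imine to an alkene.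

Read the right-hand side atom by atom. Two bonds form, C2-C8 and N9-C7. The atoms C2, N1, N9, C7 and C8 now make up a ring of five atoms, and this ring shares C8 and C7 with the carbon ring. C8 keeps the propyl group and has four carbon neighbours. C7 keeps its hydrogen and has N9 as a new neighbour. N9 keeps its hydrogen as well. C8-C7 drops to a single bond. C2-N1 is drawn as a triple bond on the left and as a double bond on the right. The drawn product carries no formal charges.

That is all the drawing can tell us, and the energies have to come from the calculation. The level is B3LYP-D3(BJ)/def2-SVP in the gas phase, the energies are given in electronic energy and a barrier is counted from the complex of the two partners, unless something else is named. For the bonds, by bond order is meant the Wiberg bond order in the IAO basis, by charge the IAO charge.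

Now look at C2 with C8, and at N9 with C7, along the path. Here the point at 26% of the stretch of the path in which the bonds change has an electronic energy at B3LYP-D3(BJ)/def2-SVP in the gas phase of 13.1 kcal/mol above the complex of the two partners, with 2.26 Å for C2-C8 (bond order 0.24), 2.55 Å for N9-C7 (0.17).

Where does the transition state lie?

The transition state is reached at 31% of the stretch of the path in which the bonds change.

How high does it stand?

The calculation gives a barrier of 13.4 kcal/mol in electronic energy above the complex of the two partners at B3LYP-D3(BJ)/def2-SVP in the gas phase. Beside it stands a barrier of 15.2 kcal/mol in electronic energy above the complex of the two partners at ωB97M-V/def2-TZVP//B3LYP-D3(BJ)/def2-SVP in the gas phase.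

How far have the two forming bonds come at this transition state?

At the transition state the two forming bonds stand, on average, at 27% of their change in bond order; under 40% counts as early and over 60% as late, so it is early; the per cent of the stretch measures something else, the place on the way. The path runs in one stage.

Now turn back to C8 and C7, the atoms of the old double bond, and to their partners C2 and N9. The point at 49% of the stretch of the path in which the bonds change has an electronic energy at B3LYP-D3(BJ)/def2-SVP in the gas phase of 8.3 kcal/mol above the complex of the two partners, with 1.93 Å for C2-C8 (bond order 0.60), 2.35 Å for N9-C7 (0.44).

At 49% of that stretch the path is not yet at its end: the energy there lies 57.1 kcal/mol above the minimum at the product end of the path. The step has a reaction energy that comes to -48.8 kcal/mol in electronic energy between the minima at the two ends of the path at B3LYP-D3(BJ)/def2-SVP in the gas phase.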